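Look at the step as drawn: `O=C(COc1cc(c2c(=O)cc(-c3ccccc3)oc2c1)O)Oc1ccc([c:1]c1C(OC)=O)OC[CH:4]=[CH2:2]>>O(c1ccc2[c:1](c1C(OC)=O)[C@@H:4](CO2)[CH2:2])C(=O)COc1cc(O)c2c(oc(-c3ccccc3)cc2=O)c1`. What sits around the reacting atoms? C1 is a ring carbon carrying the unpaired electron. On one side it has the ring carbon bearing the methyl ester group, and on the other the ring carbon bearing the ether oxygen. From that oxygen you walk through a methylene group to C4, and C4 is double-bonded to the terminal C2. The ring carbon beyond the ester group carries an oxygen-linked side chain. Which bonds change? C4-C1 forms, and C2-C4 falls to a single bond, which leaves the unpaired electron on C2 in the product.

The drawing shows an attack of an aryl radical on an allyl group that makes a five-membered ring.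

What would you anticipate from the structures alone? The forecaster reasoned that an aryl radical should be very reactive. It reasoned that the new sigma bond would be strong and that only a pi bond would be given up. One would then expect an early transition state. The forecaster expected the main cost to come from the short tether and from twisting the allyl group at the ether oxygen. It expected the forming bond to be long at the saddle point.

So how long is that bond? The optimised saddle point has C4-C1 of length 2.29 Å in the transition state, with C2-C4 at 1.34 Å at the transition state. The forecast of 2.30 Å for C4-C1 ended up 0.01 Å too long. For comparison, the reactant shows a C2-C4 distance of 1.32 Å in the path's first minimum. In the product you find C2-C4 measuring 1.48 Å in the path's last minimum, next to C4-C1 measuring 1.53 Å at the end of the path.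

How high is the climb? Barriers start from the reactant-side minimum, as gas-phase electronic energy. OrbMol v2 (a neural network potential) yielded both energies and geometries. For this step the calculation arrives at a barrier that comes to 2.3 kcal/mol. The blind guess of 6.0 kcal/mol for the barrier proved 3.7 kcal/mol too high. And where does the step finish? The energy balance of the step is a reaction energy that comes to -30.5 kcal/mol from the first minimum to the last. A single initial conformer underlies the barrier. The potential was built to copy ωB97M-V/def2-TZVPD.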